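`O[CH:6]=[O:1].O[CH:9]=[O:5]`

Student: When two of these acid molecules close a ring across their carbonyl groups, how high is the barrier, and what does the transition state look like?

Tutor: Let me begin with somebody who saw only the drawn structures and had to commit to answers. The forecaster thought at once of two carbonyl groups joining side by side into a ring of four atoms. The forecaster reasoned that such a thermal union of two pi systems would lack a good orbital pathway for an even approach. It reasoned that the structure should therefore distort, with one new bond developing while the other would still be long. The forecaster pictured the lone pair of one oxygen adding to the partner's carbonyl carbon while the other contact would wait. The forecaster also argued that two double bonds would be traded for single bonds in a small ring, so the step should cost energy and the barrier should be very high. The forecaster concluded that the saddle point should look like the product, with the carbons expected to be pyramidal already.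

Now the structures themselves. To fix the names, partner A is `O=CO`, which bears O1 and C6, and partner B is `O=CO`, which bears O5 and C9. The two molecules are the same compound. C6-O5 forms and O1-C9 forms, and the product `O[C@H:6]1[O:1][C@@H:9](O)[O:5]1` is a ring of two carbons and two oxygens, each carbon keeping its hydroxyl group. In the drawing, C6-O1 drops to a single bond, and C9-O5 drops to a single bond as well.

What does the calculation give for the geometry? The saddle point shows lengths of 1.80 Å for C6-O5 and 1.80 Å for O1-C9 at the transition state, and the vibration that carries the system across it appears as a single imaginary frequency of 736i cm-1. Within that vibration, of the stretching of the two forming bonds in the imaginary mode, C6-O5 makes up 50%. As for the course of the path, the path runs in one stage, and along the path C6-O5 and O1-C9 change together.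

Lengths alone leave open how much bonding there is, which calls for a convention: the charges are IAO charges and the bond orders are of Wiberg's kind, in the IAO basis, at B3LYP-D3(BJ)/def2-SVP. By that count the calculation gives a bond order of 0.43 for C6-O5 at the transition state and a bond order of 0.43 for O1-C9. The former double bonds stand at a bond order of 1.24 for C6-O1 and a bond order of 1.24 for C9-O5. As a measure of position, on average the two forming bonds stand at 47% of their change in bond order. The charges at the same point are 0.47 e on C6 and -0.53 e on O1.

The frontier orbitals are worth a glance too, and the calculation finds that the gap from the HOMO of partner A to the LUMO of partner B at B3LYP-D3(BJ)/def2-SVP, 7.9 eV, and the gap from the HOMO of partner B to the LUMO of partner A at B3LYP-D3(BJ)/def2-SVP, 7.9 eV, are about the same.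

That brings us to your question about the height. A word on the convention for energies: unless something else is named, an energy here is an electronic energy at ωB97M-V/def2-TZVP on geometries from B3LYP-D3(BJ)/def2-SVP in the gas phase, and a barrier is counted from the separated molecules. The calculation finds that on this one geometry the barrier in electronic energy above the separated molecules in the gas phase comes to 40.5 kcal/mol at B3LYP-D3(BJ)/def2-SVP, 40.3 kcal/mol at M06-2X/def2-TZVP and 39.9 kcal/mol at ωB97M-V/def2-TZVP.

Now the guesses, one at a time. On the height: the blind forecast of 47.0 kcal/mol for the barrier in electronic energy above the separated molecules at ωB97M-V/def2-TZVP//B3LYP-D3(BJ)/def2-SVP in the gas phase came out 7.1 kcal/mol too high. On the bond that was given the head start: the blind forecast of 1.75 Å for C6-O5 at the transition state came out 0.05 Å too short, which counts as a hit. On its companion: the forecast of 2.20 Å for O1-C9 came out 0.40 Å too long. On where the saddle point lies along the path: the blind forecast that the transition state would be late does not hold: the saddle point is central.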